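Look at `[CH2:2]=[CH:9][C@H:7]([S:8][C:5]#[N:3])c1ccc(OC)cc1` as drawn, and start with C7. That carbon carries a para-methoxyphenyl ring, the vinyl group C9-C2 and the sulfur S8, and S8 is bonded to the cyano group N3-C5. In `COc1ccc(/[CH:7]=[CH:9]\[CH2:2][N:3]=[C:5]=[S:8])cc1` the aryl ring still sits on C7, now joined by a double bond to C9, while C2 is a methylene end bearing N3 of the isothiocyanate group. The alkene of the product is drawn cis. What has to happen? N3-C2 forms and S8-C7 breaks. C7-C9 rises to a double bond, C9-C2 drops to a single bond, N3-C5 drops from a triple to a double bond, and C5-S8 rises to a double bond. At the transition state, the reacting atoms form a ring of six atoms.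

The step drawn here, read from left to right, is a [3,3]-sigmatropic rearrangement of an allylic cyanate or thiocyanate to an isocyanate or isothiocyanate.

Here is what a forecaster expected from the structures. It reasoned that a single cyclic transition state would carry the system over, with nothing ionic forming. The forecaster expected partial positive character at C7 to gain from conjugation with the aryl ring, and it argued that the methoxy group would push electron density into that ring. The forecaster concluded that these effects should lower the barrier. For the step as a whole, the forecaster judged the isothiocyanate group to be intrinsically more stable than the thiocyanate arrangement. It expected the move of the double bond into conjugation with the aryl ring to add stabilisation, and it expected the cis geometry to offset part of that. The step should therefore run downhill.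

How high is the saddle point? To answer that, energies are given in electronic energy at ωB97M-V/def2-TZVP//B3LYP-D3(BJ)/def2-SVP in the gas phase, unless something else is named, and a barrier is counted from the reactant at its lowest located minimum. The calculation finds a 26.0 kcal/mol barrier in electronic energy above the reactant at its lowest located minimum at ωB97M-V/def2-TZVP//B3LYP-D3(BJ)/def2-SVP in the gas phase. As for the height of the climb, the blind forecast of 23.0 kcal/mol for the barrier in electronic energy above the reactant at its lowest located minimum at ωB97M-V/def2-TZVP//B3LYP-D3(BJ)/def2-SVP in the gas phase came out 3.0 kcal/mol too low.

Now go through the kinds of energy. With zero-point energy counted, you reach a 25.8 kcal/mol barrier in electronic energy with zero-point energy above the reactant at its lowest located minimum at ωB97M-V/def2-TZVP//B3LYP-D3(BJ)/def2-SVP in the gas phase. Next in line is enthalpy, with a 25.3 kcal/mol barrier in enthalpy above the reactant at its lowest located minimum at ωB97M-V/def2-TZVP//B3LYP-D3(BJ)/def2-SVP in the gas phase. For free energy, the harmonic treatment yields a 26.4 kcal/mol barrier in free energy (harmonic, 1 atm) above the reactant at its lowest located minimum at ωB97M-V/def2-TZVP//B3LYP-D3(BJ)/def2-SVP in the gas phase. Treating the low modes differently brings a 26.2 kcal/mol barrier in free energy (low modes after Grimme, 1 atm) above the reactant at its lowest located minimum at ωB97M-V/def2-TZVP//B3LYP-D3(BJ)/def2-SVP in the gas phase.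

A free energy for dissolved species is conventionally referred to a standard state of a mole of solute per litre, in place of a pressure of an atmosphere. On that footing, the harmonic treatment yields a 26.4 kcal/mol barrier in free energy (harmonic, 1 M) above the reactant at its lowest located minimum at ωB97M-V/def2-TZVP//B3LYP-D3(BJ)/def2-SVP in the gas phase. The low-mode treatment, on the same footing, brings a 26.2 kcal/mol barrier in free energy (low modes after Grimme, 1 M) above the reactant at its lowest located minimum at ωB97M-V/def2-TZVP//B3LYP-D3(BJ)/def2-SVP in the gas phase.

And the step as a whole? The calculation puts it at a -5.2 kcal/mol reaction energy in electronic energy between the separate, relaxed molecules of the two sides at ωB97M-V/def2-TZVP//B3LYP-D3(BJ)/def2-SVP in the gas phase. The blind forecast of -10.0 kcal/mol for the reaction energy in electronic energy between the separate, relaxed molecules of the two sides at ωB97M-V/def2-TZVP//B3LYP-D3(BJ)/def2-SVP in the gas phase came out 4.8 kcal/mol too low.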